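`CC[C:1]([CH:9]=[CH2:4])=[CH2:7].Clc1ccccc1[CH:3]=[O:8]`

What happens to this ring closure when the ethyl group on C1 of the diene is replaced by an acetyl group?

Begin with the drawing. The ethyl member is `CC[C:1]([CH:9]=[CH2:4])=[CH2:7].Clc1ccccc1[CH:3]=[O:8]>>CC[C:1]1=[CH:9][CH2:4][C@H:3](c2ccccc2Cl)[O:8][CH2:7]1`. The acetyl member differs in that one group: its diene is `[CH2:4]=[CH:9][C:1](=[CH2:7])C(C)=O`, and the partner in both is the aldehyde `[O:8]=[CH:3]c1ccccc1Cl`. Two new bonds appear: C4-C3 forms between one diene end and the aldehyde carbon, and C7-O8 forms between the other diene end and the carbonyl oxygen. That closes a six-membered ring. In the drawing C3-O8 drops to a single bond, C4-C9 drops to a single bond, C1-C7 drops to a single bond and C9-C1 rises to a double bond. The varied group sits on C1, which gains no new bond of its own. C1 is joined directly to C7 and reaches C4 through C9.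

From the structures alone, what should the swap do? The forecaster reasoned that the aldehyde would be the electron-poor partner. It expected the barrier to depend mainly on how willing the diene was to give up electron density. An ethyl group would be a mild donor and would do little else. An acetyl group should pull density out of the diene and weaken the interaction with the aldehyde. The forecaster argued that the acetyl group would also get in the way next to C7, where O8 must approach. The forecaster concluded that the ethyl member would have the lower barrier. It expected a gap typical of trading an alkyl group for a conjugated acceptor.

Here the level is ωB97M-V/def2-TZVP//B3LYP-D3(BJ)/def2-SVP in the gas phase, energies are told in electronic energy and a barrier is measured from the separated molecules, save where something else is named. The blind forecast that the ethyl member would have the lower barrier does not hold: the barrier in electronic energy above the separated molecules at ωB97M-V/def2-TZVP//B3LYP-D3(BJ)/def2-SVP in the gas phase for the ethyl member, 23.7 kcal/mol, is higher than that for the acetyl member, 17.3 kcal/mol. Set side by side, the barrier in electronic energy above the separated molecules at ωB97M-V/def2-TZVP//B3LYP-D3(BJ)/def2-SVP in the gas phase of the acetyl member lies 6.4 kcal/mol below that of the ethyl member. For the size of that gap, the blind forecast of 2.0 kcal/mol for the gap by which the ethyl member would lie below the other, both barriers taken in electronic energy above the separated molecules at ωB97M-V/def2-TZVP//B3LYP-D3(BJ)/def2-SVP in the gas phase, came out 8.4 kcal/mol too large.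

Now look inside each transition state. The charges are IAO charges and the bond orders are of Wiberg's kind, in the IAO basis, at B3LYP-D3(BJ)/def2-SVP. The varied group stands next to C7. The bond to ask about now is C7-O8. The share of its change in bond order that C7-O8 has made at the transition state of the acetyl member, 48%, is larger than that at the transition state of the ethyl member, 42%. The two saddle points show C7 with a charge of -0.13 e at the transition state of the ethyl member, beside C7 with a charge of -0.11 e at the transition state of the acetyl member.

Turning to C4-C3 and the atoms around it, the two members are about the same in the share of its change in bond order that C4-C3 has made, the charge on C4, the charge on C3 and the charge on O8, all at the transition state. As for the place on the path, the transition state is central in both members.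

At the end of the step the ring stands closed, and the reaction energy in electronic energy between the separate, relaxed molecules of the two sides at ωB97M-V/def2-TZVP//B3LYP-D3(BJ)/def2-SVP in the gas phase for the acetyl member, -31.9 kcal/mol, is lower than that for the ethyl member, -27.5 kcal/mol. Finally, the barrier in electronic energy above the separated molecules at B3LYP-D3(BJ)/def2-SVP in the gas phase for the acetyl member, 11.9 kcal/mol, is lower than that for the ethyl member, 17.8 kcal/mol.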